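`[CH2:5]=[N+:7]=[N-:3].CC(=O)[C:4](C)=[CH2:6]>>CC(=O)[C:4]1(C)[CH2:5][N:7]=[N:3][CH2:6]1`

`[CH2:5]=[N+:7]=[N-:3].C[C:4]([N+](=O)[O-])=[CH2:6]>>C[C:4]1([N+](=O)[O-])[CH2:5][N:7]=[N:3][CH2:6]1`

The two reactions drawn here belong to one class: read from left to right, each is a 1,3-dipolar cycloaddition of a diazo compound to an alkene.

Both the acetyl member and the nitro member start from diazomethane, whose chain runs from the carbon C5 through N7 to the terminal nitrogen N3. In both, the other molecule is an alkene: its double bond C4-C6 joins a methylene end, C6, to C4, which also bears a methyl group. Two bonds form, C5-C4 and N3-C6. C5-N7 drops to a single bond, and C4-C6 drops to a single bond. As drawn, no bond breaks. The one group that is changed stands on C4, an atom that gains a bond: an acetyl group in the acetyl member, a nitro group in the nitro member. Each product is a five-membered ring of C4, C5, N7, N3 and C6, with N7 and N3 joined by a double bond. In each product, C4 carries the methyl group and the changed group as well as its two ring bonds.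

The geometries come from B3LYP-D3(BJ)/def2-SVP for both kinds of energy, the harmonic frequencies from the same level; the two barriers have the same kind of zero: the separated molecules; which barrier is the lower is said only for gaps over 1.0 kcal/mol; the numbers compared are barriers at B3LYP-D3(BJ)/def2-SVP in the gas phase; for the free energies every molecule counts as an ideal gas at 1 atm and 298.15 K; at the saddle point the two molecules move as one: of two molecules' translation and rotation only one molecule's is left, and the free energy counts that loss where the electronic energy does not.

In electronic energy, the acetyl member has a barrier of 11.5 kcal/mol and the nitro member one of 9.6 kcal/mol; the gap is 1.9 kcal/mol, and the lower barrier is the nitro member's.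

The acetyl member's barrier stands at 25.4 kcal/mol and the nitro member's at 23.7 kcal/mol in free energy: the nitro member has the lower barrier, by 1.7 kcal/mol.

With the change of the kind of energy the acetyl member's barrier moves by +13.9 kcal/mol and the nitro member's by +14.1 kcal/mol; the nitro member's barrier less the acetyl member's makes a gap of -1.9 kcal/mol before the change and of -1.7 kcal/mol after, a move of 0.2 kcal/mol.

With 124 pairs of 143 reactions of this class counted, by size, the median move is 13.7 kcal/mol for a barrier and 0.5 kcal/mol for a gap, and eight gaps of ten move by 1.0 kcal/mol or less; among the 103 pairs with a called gap in electronic energy the order is the same in free energy for 100, the other way round for none and too close to call for 3; the count takes in this pair too.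

Should a further pair of this class come up, the gap in electronic energy stands for the gap in free energy, give or take 1.0 kcal/mol in eight cases of ten; a barrier by itself moves by 13.7 kcal/mol in the median, at least twice as far as a gap (0.5 kcal/mol); how true the harmonic treatment is lies outside these numbers.

Worked on this pair: a move of 0.2 kcal/mol, within the allowance of 1.0 kcal/mol; the pair's order holds: the nitro member has the lower barrier in electronic energy and in free energy.

How often such an estimate holds was counted on some computed cases of the class; for further cases it may hold less often.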